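What barrier does the step below have, and what does its transition state look like? The forecaster could see the structures, the bonds that change, the level, the medium and what was asked; it could see no number of the calculation. The reaction as drawn is `C/[CH:5]=[CH:4]\[CH2:9][O:2]/[CH:1]=[CH:7]/c1ccc(C#N)cc1>>C[C@@H:5]([CH:4]=[CH2:9])[C@@H:7](c1ccc(C#N)cc1)[CH:1]=[O:2]`.

As drawn, from left to right, this step is a Claisen-type [3,3]-sigmatropic rearrangement of an allyl vinyl or allyl aryl ether, sulfide or amine.

In the reactant, C9 is a methylene group bound to O2 and to C4. C4 is double-bonded to C5, and C5 bears the methyl group. On the other side of O2, C1 is double-bonded to C7, and C7 bears the cyanophenyl group. C7-C5 forms and O2-C9 breaks. C1-O2 rises to a double bond, and so does C9-C4, while C7-C1 and C4-C5 each drop to a single bond. These six atoms make up the ring of the transition state, and that ring is a boat: the atoms lie roughly as in the boat form of cyclohexane.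

The forecaster expected the boat to cost energy against a chair. It reasoned that the methyl group on C5 would add a mild penalty in the boat. The forecaster reasoned that the cyanophenyl group would lose part of its conjugation with the vinyl ether double bond as C7 became tetrahedral. That loss should raise the barrier. It also expected the aryl ring to stabilise a partial radical or charge on C7. That should give some of the cost back. From these items the forecaster inferred one figure for the barrier.

For the saddle point, the forecaster pictured the breaking bond as stretched and the forming bond as still long. It reasoned that the aryl group at C7 would let breaking run somewhat ahead of making, and it guessed a length for each bond on that footing. The forecaster judged the two changes to be partway along and roughly balanced. It concluded that the transition state would be central.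

Now the answer. The setting, unless another is named: electronic energy, ωB97M-V/def2-TZVP//B3LYP-D3(BJ)/def2-SVP, the gas phase, with a barrier measured from the minimum at the reactant end of the path. For the step as a whole the calculation returns a -12.3 kcal/mol reaction energy at ωB97M-V/def2-TZVP//B3LYP-D3(BJ)/def2-SVP in the gas phase, in electronic energy, between the minima at the two ends of the path.

How high is the climb? The barrier in electronic energy above the minimum at the reactant end of the path in the gas phase, always with the saddle point and the minima on both sides as optimised at B3LYP-D3(BJ)/def2-SVP, comes to 29.7 kcal/mol at B3LYP-D3(BJ)/def2-SVP, 27.8 kcal/mol at B3LYP-D3(BJ)/def2-TZVP, 38.5 kcal/mol at M06-2X/6-31G(d), 33.7 kcal/mol at PBE0-D3(BJ)/def2-SVP and 36.2 kcal/mol at ωB97M-V/def2-TZVP. The blind forecast of 34.0 kcal/mol for the barrier in electronic energy above the minimum at the reactant end of the path at ωB97M-V/def2-TZVP//B3LYP-D3(BJ)/def2-SVP in the gas phase came out 2.2 kcal/mol too low.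

The saddle point itself is a true one, with a single imaginary frequency of 333i cm-1. The forming bond ends as C7-C5 at 1.56 Å at the product end of the path, and the optimised saddle point has C7-C5 at 2.53 Å at the transition state. The forecast of 2.30 Å for C7-C5 came out 0.23 Å too short. The breaking bond starts as O2-C9 at 1.43 Å at the reactant end of the path, and the saddle point has O2-C9 at 2.07 Å at the transition state. The forecast of 1.95 Å for O2-C9 came out 0.12 Å too short, which counts as a hit.

How far has each bond come? Charges are IAO charges and bond orders are Wiberg bond orders in the IAO basis, at B3LYP-D3(BJ)/def2-SVP. The two bonds named in the drawing show a bond order of 0.22 for C7-C5 at the transition state and a bond order of 0.32 for O2-C9. On the vinyl ether side of the ring stand a bond order of 1.48 for C1-O2 and a bond order of 1.41 for C7-C1. On the allyl side stand a bond order of 1.44 for C9-C4 and a bond order of 1.51 for C4-C5. C7-C5 has made 23% of its change in bond order, and O2-C9 has made 65% of its change in bond order. Breaking leads, as forecast, but the two changes are less balanced than the forecaster judged. On average the two forming and breaking bonds stand at 44% of their change in bond order. The optimised structure has a synchronicity of 0.52 at the transition state. As to where the saddle point stands on the path, the blind forecast that the transition state would be central holds: this is a central transition state.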